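`F[B-:8](F)([CH2:2][CH:3]=[CH2:1])[N+:4](C1CC1)=[CH2:6]`

Two bonds are at stake in this step: C1-C6 has to be made and C2-B8 has to be broken, in `F[B-:8](F)([CH2:2][CH:3]=[CH2:1])[N+:4](C1CC1)=[CH2:6]>>F[B:8](F)[N:4](C1CC1)[CH2:6][CH2:1][CH:3]=[CH2:2]`. The step drawn here, read from left to right, is a transfer of the allyl group from boron to the imine carbon within the adduct of an allylborane with an imine, over a ring of six, giving an aminoborane.

Read the reactant atom by atom. B8 carries two fluorine atoms, the allyl chain through C2, and N4, and it bears the formal negative charge as drawn. N4 bears the formal positive charge and a cyclopropyl group, and it has a double bond to C6, the methylene end of the imine. The allyl chain runs from C2 through C3 to its terminal carbon C1, and C3 and C1 are joined by a double bond.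

In the product, C1 is bonded to C6, C3-C2 rises to a double bond, C1-C3 drops to a single bond and N4-C6 drops to a single bond. B8 stays bonded to N4, the drawing of the product carries no formal charges, and C2 is now the terminal methylene of a chain of four carbons on N4. The fluorine atoms on B8 and the cyclopropyl group on N4 appear alike on both sides of the arrow.

The drawings leave open how high the path climbs, where its crest lies and how the two bond changes are timed. For what the calculation adds, the setting, unless another is named: electronic energy, B3LYP-D3(BJ)/def2-SVP, the gas phase, with a barrier measured from the minimum at the reactant end of the path. Charges are IAO charges and bond orders are Wiberg bond orders in the IAO basis.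

The bonds to look at are C1-C6 and C2-B8: at 1% of the stretch of the path in which the bonds change, the electronic energy at B3LYP-D3(BJ)/def2-SVP in the gas phase is 3.0 kcal/mol above the minimum at the reactant end of the path, with C1-C6 at 2.86 Å (bond order 0.05), C2-B8 at 1.67 Å (0.82).

Where does the transition state lie? The transition state is reached at 49% of the stretch of the path in which the bonds change. There the reacting atoms form a ring of six atoms, and its shape is a boat.

How high is that saddle point? The calculation finds an 11.5 kcal/mol barrier at B3LYP-D3(BJ)/def2-SVP in the gas phase, in electronic energy, above the minimum at the reactant end of the path. Beside it stands a 15.3 kcal/mol barrier at ωB97M-V/def2-TZVP//B3LYP-D3(BJ)/def2-SVP in the gas phase, in electronic energy, above the minimum at the reactant end of the path.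

How far have the two bonds got at the transition state? At the transition state the two forming and breaking bonds stand, on average, at 42% of their change in bond order; under 40% counts as early and over 60% as late, so it is central; the per cent of the stretch measures something else, the place on the way.

Has one of C1-C6 and C2-B8 come further at that point? At the transition state, C1-C6 and C2-B8 are about equally far along.

Do the two bonds change together or one after the other? Along the path C1-C6 and C2-B8 change together. The path has a single stage. For each bond on its own, C1-C6 is half changed at 52% of the stretch of the path in which the bonds change, and C2-B8 is half changed at 54% of that stretch.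

The atoms to look at once more are C1 and C6, and C2 and B8: at 50% of the stretch of the path in which the bonds change, the electronic energy at B3LYP-D3(BJ)/def2-SVP in the gas phase is 11.4 kcal/mol above the minimum at the reactant end of the path, with C1-C6 at 2.11 Å (bond order 0.46), C2-B8 at 1.91 Å (0.51). From the point at 50% of that stretch the energy has 33.7 kcal/mol yet to fall to the minimum at the product end of the path. The calculation closes the step with a -22.3 kcal/mol reaction energy at B3LYP-D3(BJ)/def2-SVP in the gas phase, in electronic energy, between the minima at the two ends of the path.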